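Look at the ring in `C[n:8]1c(N)cc[cH:3]1` with me. N8 carries a methyl group and sits between two ring carbons. One of them bears an amino group. The other is C3, and it holds the hydrogen H3. The product `C[NH+:8]1C(N)=CC=[C-:3]1` shows where that hydrogen goes. C3-H3 breaks and N8-H3 forms. As drawn, N8 ends with a positive formal charge and C3 with a negative one. C3 and N8 are direct neighbours, so the reacting atoms C3, N8 and H3 close a ring of three atoms at the transition state. No second molecule takes part.

What would you expect from these drawings alone? A forecaster who saw only the structures reasoned that the lone pair on nitrogen is tied up in the ring, so that N8 should be a poor place for a hydrogen to land. It reasoned that the product gives up the ring's special stability and carries separated charges, and that it should therefore be costly to reach. From that cost the forecaster inferred that the transition state would come late. The forecaster thought that the hydrogen would have to lift off carbon before any bonding to nitrogen could develop, so that C3-H3 would change before N8-H3. Since both changes share one hydrogen in one small triangle, it expected a single event with one saddle and no stop on the way. The tight triangle and the lost stability of the ring were expected to set the height of the barrier.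

Now we walk the path, and you need two conventions. On energies: unless something else is named, an energy here is an electronic energy at B3LYP-D3(BJ)/def2-SVP in the gas phase, and a barrier is counted from the minimum at the reactant end of the path. On bonding: the bond orders are of Wiberg's kind, in the IAO basis.

Where does H3 stand near the start of the stretch? The calculation finds that at 13% of the stretch of the path in which the bonds change the electronic energy at B3LYP-D3(BJ)/def2-SVP in the gas phase is 62.7 kcal/mol above the minimum at the reactant end of the path, with N8-H3 at 1.57 Å (bond order 0.07), C3-H3 at 1.16 Å (0.84). Keep your eye on both distances to H3 as we move on. Where is the top? According to the calculation, the transition state comes at 59% of the stretch of the path in which the bonds change. And how do the two bonds compare there? The calculation finds that at the transition state, C3-H3 and N8-H3 are about equally far along. Beyond the top, look at H3 again, now on the nitrogen side: at 78% of the stretch of the path in which the bonds change the electronic energy at B3LYP-D3(BJ)/def2-SVP in the gas phase is 87.8 kcal/mol above the minimum at the reactant end of the path, with N8-H3 at 1.07 Å (bond order 0.71), C3-H3 at 1.62 Å (0.14).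

How high is the climb? The calculation gives a 90.6 kcal/mol barrier in electronic energy above the minimum at the reactant end of the path at B3LYP-D3(BJ)/def2-SVP in the gas phase. On the same geometries a second method gives an 87.4 kcal/mol barrier in electronic energy above the minimum at the reactant end of the path at ωB97M-V/def2-TZVP//B3LYP-D3(BJ)/def2-SVP in the gas phase.

Now set the expectations beside all this. On the height: the blind forecast of 74.0 kcal/mol for the barrier in electronic energy above the minimum at the reactant end of the path at B3LYP-D3(BJ)/def2-SVP in the gas phase came out 16.6 kcal/mol too low. On the place of the top: the blind forecast that the transition state would be late holds: judged by how far the bond changes have come, the transition state is late. On the number of events along the way: the forecast that the path would run in one stage holds: the path has a single stage. On the sequence of the two bonds to H3: the forecast that C3-H3 would change before N8-H3 along the path stays open: the calculation does not settle it.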